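On seeing `C[CH:4]=[N+:3]=[N-:7].FC(F)(F)c1ccc(C[C:9]#[CH:1])cc1>>C[C@H:4]1[N:3]=[N:7][CH:1]=[C:9]1Cc1ccc(C(F)(F)F)cc1`, the forecaster thought of an event in which both new bonds would be partly made at once, though to unequal degrees. The step drawn here, read from left to right, is a 1,3-dipolar cycloaddition of a diazo compound to an alkyne. Partner A is `C[CH:4]=[N+:3]=[N-:7]`, which bears N3, C4 and N7, and partner B is `[CH:1]#[C:9]Cc1ccc(C(F)(F)F)cc1`, which bears C1 and C9.

The drawing can be read atom by atom. C4 carries a methyl group and one hydrogen, and it is joined to N3, which is joined to the end nitrogen N7. In partner B, C1 is the outer end of the triple bond and holds a hydrogen. C9 is the inner end and carries a methylene group, which leads to a benzene ring with a trifluoromethyl group on the opposite side. Two bonds form, C4-C9 and N7-C1, while C4-N3 drops to a single bond and C9-C1 drops to a double bond. The drawn product has a ring of five atoms, with a nitrogen-nitrogen double bond and a carbon-carbon double bond in it.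

The forecaster reasoned that the methyl group would push up the filled orbital of partner A and make C4 the more nucleophilic end. It reasoned that the trifluoromethyl group would be too remote to polarize the triple bond strongly. Partner B should then be an unactivated alkyne with only a slight lack of electrons. The main interaction should be the filled orbital of partner A meeting the empty orbital of partner B. The forecaster pictured the largest filled-orbital coefficient on C4 and the largest empty-orbital coefficient on C1. It reasoned that pairing C4 with C9 would therefore be the less favourable orbital match. The forecaster concluded that C4-C9 would have to be the further advanced of the two to pay for that match, and that N7-C1 would be the weaker and longer contact at the less nucleophilic nitrogen end. To the forecaster, bending the linear alkyne and distorting the dipole would be the main cost of the barrier. It reasoned that the energy released on closing the ring would put the saddle point before the midpoint of the path, so the transition state should be early. The forecaster inferred from all this a figure for the barrier and a length for each new bond.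

Energy comes next, and with it a convention. For the whole of what comes, unless the sentence names something else, read every energy as electronic energy at PBE0-D3(BJ)/def2-TZVP on geometries from B3LYP-D3(BJ)/def2-SVP in the gas phase and every barrier as measured from the complex of the two partners. Before the height itself, what does the surrounding liquid do to the climb? The barrier, counted from the complex of the two partners, moves by 0.7 kcal/mol on the way from the gas phase into the SMD (solvation model based on density) continuum model of acetonitrile, at B3LYP-D3(BJ)/def2-SVP, in electronic energy: the two values count as about the same. For the other liquid tried, the barrier, counted from the complex of the two partners, moves by 0.4 kcal/mol on the way from the gas phase into the SMD (solvation model based on density) continuum model of toluene, at B3LYP-D3(BJ)/def2-SVP, in electronic energy: the two values count as about the same.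

Now the height itself, from one method to the next. Level after level on the same structures (the saddle point and the minima on both sides, from B3LYP-D3(BJ)/def2-SVP), the barrier in electronic energy above the complex of the two partners in the gas phase reads 18.0 kcal/mol at B3LYP-D3(BJ)/def2-SVP, 16.9 kcal/mol at B3LYP/6-31G(d), 16.6 kcal/mol at PBE0-D3(BJ)/def2-SVP, 21.1 kcal/mol at ωB97X-D/def2-TZVP and 16.5 kcal/mol at PBE0-D3(BJ)/def2-TZVP. The blind forecast of 16.5 kcal/mol for the barrier in electronic energy above the complex of the two partners at PBE0-D3(BJ)/def2-TZVP//B3LYP-D3(BJ)/def2-SVP in the gas phase is exactly the calculated value and counts as a hit. The whole step carries a -57.4 kcal/mol reaction energy at PBE0-D3(BJ)/def2-TZVP//B3LYP-D3(BJ)/def2-SVP in the gas phase, in electronic energy, between the minima at the two ends of the path. The path runs in one stage.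

The geometry of the saddle point is the next thing a chemist would want to see. Where the path ends, the calculation has a C4-C9 distance of 1.50 Å at the product end of the path, and the saddle point has a C4-C9 distance of 2.27 Å at the transition state. The forecast of 2.25 Å for C4-C9 is 0.02 Å shorter than the calculated value and counts as a hit. The new nitrogen-carbon bond comes with an N7-C1 distance of 1.43 Å at the product end of the path and an N7-C1 distance of 2.31 Å at the transition state. The forecast of 2.55 Å for N7-C1 is 0.24 Å longer than the calculated value.

Lengths give one view of the saddle point, and electron counts give another. One note on those counts: charges are IAO charges and bond orders are Wiberg bond orders in the IAO basis, at B3LYP-D3(BJ)/def2-SVP. The bond order of C4-C9 at the transition state, 0.29, and that of N7-C1, 0.26, are about the same. Among the bonds already present in the partners, the optimised structure has C4-N3 with a bond order of 1.30 at the transition state, C9-C1 with a bond order of 2.57 and N3-N7 with a bond order of 2.29. Across the two molecules, partner A has given up 0.11 e of charge at the transition state, and partner B has taken up 0.11 e of charge at the transition state. How far along is the step at this point? C4-C9 has covered 29% of the way to its product bond order at the transition state, and N7-C1 has covered 24% of the way to its product bond order. The two forming bonds have made 27% of their change in bond order on average, with a synchronicity of 0.90 at the transition state. The blind forecast that the transition state would be early holds: this is an early transition state.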